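What sits on the reacting atoms? In `C[C:4]#[N+:8][S-:5].C[C:1](C)=[CH:7]c1ncco1>>C[C:4]1=[N:8][S:5][C@H:7](c2ncco2)[C:1]1(C)C` the left-hand molecule carries a methyl group on C4, with N8 between C4 and the terminal sulfur S5. The alkene has two methyl groups on C1 and an oxazole ring on C7.

The step drawn here, read from left to right, is a 1,3-dipolar cycloaddition of a nitrile sulfide to an alkene.

Two bonds form, C4-C1 and S5-C7, while C1-C7 drops to a single bond and C4-N8 drops from a triple to a double bond. The drawn product holds a five-membered ring.

How high should the climb be? The forecaster reasoned that so reactive a dipole would meet an ordinary alkene with a low intrinsic barrier. It expected two things to push this case up: the carbon-carbon bond built at the gem-dimethyl carbon C1 and the partial loss of the conjugation between alkene and oxazole. It reasoned that the oxazole would also give some help at C7. How far downhill should the step run? The forecaster reasoned that trading two pi bonds for two sigma bonds from a high-energy dipole would release a great deal of energy. It expected the weaker carbon-sulfur bond, the eclipsing at the gem-dimethyl carbon and the lost conjugation to take some of that back.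

Before any number can mean anything, the convention has to be known. Barriers are counted from the separated molecules; unless something else is named they are given in electronic energy, in the gas phase, at ωB97M-V/def2-TZVP//B3LYP-D3(BJ)/def2-SVP.

The saddle point then stands at a barrier of 13.3 kcal/mol in electronic energy above the separated molecules at ωB97M-V/def2-TZVP//B3LYP-D3(BJ)/def2-SVP in the gas phase. On the height of this climb, the blind forecast of 15.0 kcal/mol for the barrier in electronic energy above the separated molecules at ωB97M-V/def2-TZVP//B3LYP-D3(BJ)/def2-SVP in the gas phase came out 1.7 kcal/mol too high, which counts as a hit.

But what does that figure leave out? The vibrational correction comes next, with a barrier of 14.4 kcal/mol in electronic energy with zero-point energy above the separated molecules at ωB97M-V/def2-TZVP//B3LYP-D3(BJ)/def2-SVP in the gas phase. Enthalpy brings a barrier of 13.8 kcal/mol in enthalpy above the separated molecules at ωB97M-V/def2-TZVP//B3LYP-D3(BJ)/def2-SVP in the gas phase.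

The free energy of activation is the free energy of the saddle point minus that of the starting molecules, at one temperature and one standard state. The harmonic treatment gives a barrier of 26.7 kcal/mol in free energy (harmonic, 1 atm) above the separated molecules at ωB97M-V/def2-TZVP//B3LYP-D3(BJ)/def2-SVP in the gas phase. Treating the low modes after Grimme gives a barrier of 27.3 kcal/mol in free energy (low modes after Grimme, 1 atm) above the separated molecules at ωB97M-V/def2-TZVP//B3LYP-D3(BJ)/def2-SVP in the gas phase. And the standard state? The harmonic treatment, with the other standard state, gives a barrier of 24.8 kcal/mol in free energy (harmonic, 1 M) above the separated molecules at ωB97M-V/def2-TZVP//B3LYP-D3(BJ)/def2-SVP in the gas phase. The Grimme treatment, with that same state, gives a barrier of 25.4 kcal/mol in free energy (low modes after Grimme, 1 M) above the separated molecules at ωB97M-V/def2-TZVP//B3LYP-D3(BJ)/def2-SVP in the gas phase.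

From where should the count start? A second starting point brings a barrier of 21.1 kcal/mol in electronic energy above the complex of the two partners at ωB97M-V/def2-TZVP//B3LYP-D3(BJ)/def2-SVP in the gas phase. The same zero in free energy carries a barrier of 23.0 kcal/mol in free energy (low modes after Grimme, 1 atm) above the complex of the two partners at ωB97M-V/def2-TZVP//B3LYP-D3(BJ)/def2-SVP in the gas phase.

Where does the step lead? The path ends with a reaction energy of -36.7 kcal/mol in electronic energy between the minima at the two ends of the path at ωB97M-V/def2-TZVP//B3LYP-D3(BJ)/def2-SVP in the gas phase. The path also carries a reaction energy of -25.4 kcal/mol in electronic energy between the minima at the two ends of the path at B3LYP-D3(BJ)/def2-SVP in the gas phase. The two sides have a reaction energy of -44.6 kcal/mol in electronic energy between the separate, relaxed molecules of the two sides at ωB97M-V/def2-TZVP//B3LYP-D3(BJ)/def2-SVP in the gas phase. The blind forecast of -40.0 kcal/mol for the reaction energy in electronic energy between the separate, relaxed molecules of the two sides at ωB97M-V/def2-TZVP//B3LYP-D3(BJ)/def2-SVP in the gas phase came out 4.6 kcal/mol too high.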